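`CO[B:3](OC)[C@H:5]1[CH:9]=[CH:6][CH:4]=[C:2]1c1ccncc1>>CO[B:3](OC)[C:2]1(c2ccncc2)[CH:5]=[CH:9][CH:6]=[CH:4]1`

`CO[B:3](OC)[C@@H:5]1[CH:9]=[CH:6][CH:4]=[C:2]1C1OCCO1>>CO[B:3](OC)[C:2]1(C2OCCO2)[CH:5]=[CH:9][CH:6]=[CH:4]1`

The two reactions shown share their class: either one, taken from left to right as drawn, is a [1,5]-sigmatropic shift of a boryl group around a cyclopentadiene ring.

The single change between the two structures is the group on C2: a 4-pyridyl group in the 4-pyridyl member and a 1,3-dioxolan-2-yl group in the 1,3-dioxolan-2-yl member. The first is a six-membered ring with one nitrogen atom, joined to C2 through the ring carbon opposite that nitrogen. The second is a saturated five-membered ring, joined to C2 through the carbon that lies between its two oxygen atoms. On the left-hand side of each reaction stands a cyclopentadiene ring with C5 as its saturated carbon; C5 carries a hydrogen atom and the dimethoxyboryl group, attached through B3. On the right-hand side stands an isomer whose saturated ring carbon is C2. The right-hand side has the new bond B3-C2, and B3-C5 is lost. Within the ring, C5-C9 rises to a double bond and C4-C6 rises to a double bond, while C2-C4 drops to a single bond and C6-C9 drops to a single bond. The varied group sits directly on an atom whose bonds change. On the left-hand side its carbon C2 is a doubly bonded ring atom next to C5, the carbon bearing boron. On the right-hand side C2 bears the varied group and B3 on the same atom.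

Both reaction energies are defined alike: the difference between the reactant and the product, each at its lowest located minimum, with the left-hand side subtracted; a difference of 1.0 kcal/mol or less is too close to call; above that, the lower reaction energy is the more negative or less positive one; in the solvent model no structure is relaxed again: reactants and products stand as optimised in the gas phase; the level B3LYP-D3(BJ)/def2-SVP and electronic energy are common to the four reaction energies.

Taken in the gas phase, the reaction energy is 11.2 kcal/mol in the 4-pyridyl member's case and 7.6 kcal/mol in the 1,3-dioxolan-2-yl member's; the 1,3-dioxolan-2-yl member's reaction energy is the lower of the two, by 3.6 kcal/mol.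

For the reaction energy in a conductor-like polarizable continuum model of toluene the calculation returns 10.8 kcal/mol for the 4-pyridyl member and 7.2 kcal/mol for the 1,3-dioxolan-2-yl member; the two differ by 3.6 kcal/mol, with the 1,3-dioxolan-2-yl member the lower.

On paper, the 1,3-dioxolan-2-yl member's reaction forwards and the 4-pyridyl member's backwards add up to an exchange, whose energy is the 1,3-dioxolan-2-yl member's reaction energy less the 4-pyridyl member's.

As the medium changes, the 4-pyridyl member's reaction energy shifts by -0.4 kcal/mol, the 1,3-dioxolan-2-yl member's by -0.4 kcal/mol: the difference stays at -3.6 kcal/mol, the same to the tenth.

In this class, where 65 pairs of 50 reactions are counted, the median shift of a reaction energy is 0.1 kcal/mol in size, the median change of a difference 0.2 kcal/mol; eight in ten differences change by 0.4 kcal/mol or less; 47 pairs can be ranked in the gas phase, and in the conductor-like model of toluene the ranking is unchanged in 46, reversed in none and lost, as too close, in 1; this pair is part of that count.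

In the case of one more pair from this class, take the difference as it stands in the gas phase and use that value in the conductor-like model of toluene: eight pairs out of ten stay within 0.4 kcal/mol; the ranking is kept in 46 of 47 ranked pairs; in this class one reaction energy alone shifts no more than a difference changes: 0.1 kcal/mol against 0.2 kcal/mol in the median; the accuracy of the continuum model is not what these counts test.

The rule holds exactly here: the difference is the same to the tenth at both settings; the ranking is the same both times: the 1,3-dioxolan-2-yl member lies lower in the gas phase and in the conductor-like model of toluene.

How often such an estimate holds was counted on some computed cases of the class; for further cases it may hold less often.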